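`C[c:8]1o[n:3][c:4](N)[c:9]1C`

Which bonds have to be made and broken between C8, N3, C4 and C9 in `C[c:8]1o[n:3][c:4](N)[c:9]1C>>C[C@:8]12O[N:3]1[C:4](N)=[C:9]2C`? In this step a carbon-nitrogen bond forms, an aromatic carbon-carbon bond becomes a double bond, an aromatic carbon-carbon bond becomes a single bond, an aromatic carbon-nitrogen bond becomes a single bond, an aromatic carbon-oxygen bond becomes a single bond and an aromatic nitrogen-oxygen bond becomes a single bond; the steps of its class, steps that start from one molecule, taken from two public data sets and computed anew, all share this pattern of bonds between the same elements. In the steps of one class the same bonds change and the same ones share an atom; the members have at most 10 non-hydrogen atoms.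

What is the starting molecule? It is a single five-membered aromatic ring, running C8, oxygen, N3, C4, C9 and back to C8. C8 bears a methyl group, C4 bears an amino group, and C9 bears a methyl group as well. N3 carries no substituent: its two ring neighbours are the oxygen and C4.

Which atoms are joined? C8 and N3 are both bonded to the ring oxygen, and C8-N3 forms across the ring. C8-C9 drops to a single bond, C4-C9 rises to a double bond, and C4-N3 drops to a single bond. No connection between atoms is lost.

What is new in the product? It has two rings in place of one: a three-membered ring of C8, the oxygen and N3, and a four-membered ring of C8, N3, C4 and C9, with the new bond C8-N3 common to both. C8 is now a stereocentre with four single bonds, to its methyl group, the oxygen, N3 and C9. N3 now bears three single bonds, to the oxygen, C8 and C4. C4 holds its amino group beside the new double bond to C9.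

Both barriers count from the minimum at the reactant end of the path, at B3LYP-D3(BJ)/def2-SVP in the gas phase, with geometries and harmonic frequencies of that level; in this class one molecule passes through the saddle point. Vibrations keep half a quantum each even at absolute zero: the zero-point energy; its change on the way to the saddle point goes into the barrier. The electronic barrier of this step, 91.6 kcal/mol, becomes 88.0 kcal/mol with zero-point energy: the correction amounts to -3.6 kcal/mol.

The class is counted over 32 steps: their median correction is -3.2 kcal/mol, and four in five of them fall between -3.6 kcal/mol and -2.5 kcal/mol; the step told here lies at the lower end of that range. On a further step of the class take 3.2 kcal/mol off the electronic barrier and keep a margin of 0.7 kcal/mol: that held in at least four of five counted steps. Tried on this step: 91.6 kcal/mol with 3.2 kcal/mol taken off comes to 88.4 kcal/mol; the calculation gives 88.0 kcal/mol: 0.4 kcal/mol off, inside the margin.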